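`C[N:4]([CH:3]=[O:5])[SiH:8](C)C>>C/[N:4]=[CH:3]/[O:5][SiH:8](C)C`

`C[N:4]([C:3](c1ccncc1)=[O:5])[SiH:8](C)C>>C/[N:4]=[C:3](\c1ccncc1)[O:5][SiH:8](C)C`

The two reactions drawn here belong to one class: read from left to right, each is a 1,3-shift of a silyl group from nitrogen to oxygen.

One group separates the two structures: the hydrogen member has a hydrogen on C3, and the 4-pyridyl member has a pyridine ring there, bonded to C3 through the ring carbon opposite the ring nitrogen. In both reactants C3 is the carbonyl carbon of a tertiary amide, double-bonded to O5 and single-bonded to N4; the reactant of the hydrogen member is a formamide, that of the 4-pyridyl member an amide of isonicotinic acid. N4 carries a methyl group and a dimethylsilyl group, whose silicon, Si8, holds two methyl groups and one hydrogen. In both reactions Si8-O5 forms and Si8-N4 breaks, and, in the same step, N4-C3 rises to a double bond and C3-O5 drops to a single bond. The varied group stands on neither end of a bond that forms or breaks: it stands on C3, the atom next to both N4 and O5, which links those two atoms. Each product is a silyl imidate, with the hydrogen or the pyridine ring still on C3 and the dimethylsilyl group on O5.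

Gaps of 1.0 kcal/mol or less are left uncalled; the geometries come from B3LYP-D3(BJ)/def2-SVP for both levels; the kind of energy and the medium stay the same throughout: electronic energy, in the gas phase; the two barriers have the same kind of zero: the reactant at its lowest located minimum.

The hydrogen member comes to a barrier of 20.0 kcal/mol at B3LYP-D3(BJ)/def2-SVP, the 4-pyridyl member to one of 14.9 kcal/mol; between the two lies a gap of 5.1 kcal/mol, the 4-pyridyl member being the lower.

At ωB97M-V/def2-TZVP one finds a barrier of 17.6 kcal/mol for the hydrogen member and of 13.5 kcal/mol for the 4-pyridyl member: the two lie 4.1 kcal/mol apart, and the 4-pyridyl member has the lower barrier.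

The barriers move by -2.4 kcal/mol for the hydrogen member and by -1.4 kcal/mol for the 4-pyridyl member between B3LYP-D3(BJ)/def2-SVP and ωB97M-V/def2-TZVP: the gap (the 4-pyridyl member's barrier less the hydrogen member's) goes from -5.1 kcal/mol to -4.1 kcal/mol and so moves by 1.0 kcal/mol.

Over 244 counted pairs, made of 171 reactions of this class, the median size of a barrier's move is 2.1 kcal/mol, that of a gap's move 0.4 kcal/mol; 0.8 kcal/mol or less is the move of eight gaps in ten; counted over the 162 pairs whose gap is called at B3LYP-D3(BJ)/def2-SVP: the same order at ωB97M-V/def2-TZVP in 134, the other order in none, too close to call in 28; the count takes in this pair too.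

When a further pair of the class is taken up, the estimate of the gap at ωB97M-V/def2-TZVP is the gap at B3LYP-D3(BJ)/def2-SVP, to within 0.8 kcal/mol in eight cases of ten; a barrier by itself moves by 2.1 kcal/mol in the median, at least twice as far as a gap (0.4 kcal/mol); these numbers are on the change of level alone, not on how true either level is.

Here the gap moves by 1.0 kcal/mol, which is beyond the allowance of 0.8 kcal/mol; and the order stands: the lower barrier is the 4-pyridyl member's at B3LYP-D3(BJ)/def2-SVP and at ωB97M-V/def2-TZVP.

How often such an estimate holds was counted on some computed cases of the class; for further cases it may hold less often.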